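`COC(=O)[CH-:1][N+:6](=O)[O-].CN[C:7](=O)[CH:9]=[CH2:5]`

How high is the barrier of this step, and from which point should I count it?

Start with what the drawing tells you. C1 is a carbon with a formal negative charge, and it carries an ester group and a nitro group, the latter through N6. C5 is the methylene end of a carbon-carbon double bond. Its neighbour C9 is joined to C7, the carbonyl carbon of an amide whose nitrogen bears a methyl group. Written out, the step is `COC(=O)[CH-:1][N+:6](=O)[O-].CN[C:7](=O)[CH:9]=[CH2:5]>>CN/[C:7]([O-])=[CH:9]\[CH2:5][C@H:1](C(=O)OC)[N+:6](=O)[O-]`. Reading from left to right, C1-C5 forms as a new bond. C5-C9 drops to a single bond, and C9-C7 rises to a double bond. The oxygen on C7 ends up singly bonded, with the formal negative charge. The step drawn here, read from left to right, is a conjugate addition to an unsaturated carbonyl compound.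

Before any energy, take the forecast made from the structures alone. The forecaster reasoned that the nitro and ester groups spread the charge of C1 and make it a weak nucleophile. It thought that the amide nitrogen would feed electrons into the carbonyl and leave C5 a poor target. The forecaster concluded that these two features would give the step a barrier to climb. For the energy of the whole step, the forecaster argued that turning a pi bond into a sigma bond should release energy. It expected a cost as well, with the charge passing from a carbon stabilised by two groups to a poorer amide enolate. The forecaster concluded that the new bond would outweigh that cost, so the step should end below its starting point.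

Now to your question, which needs some care, since one saddle point can carry several numbers. First the convention: energies are given in electronic energy at ωB97M-V/def2-TZVP//B3LYP-D3(BJ)/ma-def2-SVP (with p functions on hydrogen) in a conductor-like polarizable continuum model of dimethyl sulfoxide, unless something else is named, and a barrier is counted from the separated molecules; the geometries were optimised in that medium too. Counted that way, the step has a barrier in electronic energy above the separated molecules at ωB97M-V/def2-TZVP//B3LYP-D3(BJ)/ma-def2-SVP (with p functions on hydrogen) in a conductor-like polarizable continuum model of dimethyl sulfoxide that comes to 17.2 kcal/mol. The blind forecast of 17.0 kcal/mol for the barrier in electronic energy above the separated molecules at ωB97M-V/def2-TZVP//B3LYP-D3(BJ)/ma-def2-SVP (with p functions on hydrogen) in a conductor-like polarizable continuum model of dimethyl sulfoxide lies 0.2 kcal/mol under the calculated value and counts as a hit.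

Your second question concerns the starting point. The separated molecules are one zero, and the complex that the two partners form is another. The same saddle point also carries a barrier in electronic energy above the complex of the two partners at ωB97M-V/def2-TZVP//B3LYP-D3(BJ)/ma-def2-SVP (with p functions on hydrogen) in a conductor-like polarizable continuum model of dimethyl sulfoxide that comes to 22.2 kcal/mol. So always say which zero you mean when you quote a barrier.

That leaves the level of theory. Keeping the structures of the saddle point and of the minima on both sides as B3LYP-D3(BJ)/ma-def2-SVP (with p functions on hydrogen) gave them, the barrier in electronic energy above the separated molecules in a conductor-like polarizable continuum model of dimethyl sulfoxide is 14.4 kcal/mol at B3LYP-D3(BJ)/ma-def2-SVP (with p functions on hydrogen), 16.3 kcal/mol at B3LYP-D3(BJ)/def2-TZVP, 12.9 kcal/mol at PBE0-D3(BJ)/def2-TZVP and 17.2 kcal/mol at ωB97M-V/def2-TZVP. When you quote any of these, name the level along with the number.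

Finally, let us see where the step leads. The step has a reaction energy in electronic energy between the separate, relaxed molecules of the two sides at ωB97M-V/def2-TZVP//B3LYP-D3(BJ)/ma-def2-SVP (with p functions on hydrogen) in a conductor-like polarizable continuum model of dimethyl sulfoxide that comes to 11.7 kcal/mol. On the energy of the step as a whole, the blind forecast of -6.0 kcal/mol for the reaction energy in electronic energy between the separate, relaxed molecules of the two sides at ωB97M-V/def2-TZVP//B3LYP-D3(BJ)/ma-def2-SVP (with p functions on hydrogen) in a conductor-like polarizable continuum model of dimethyl sulfoxide lies 17.7 kcal/mol under the calculated value. The path has a reaction energy in electronic energy between the minima at the two ends of the path at B3LYP-D3(BJ)/ma-def2-SVP (with p functions on hydrogen) in a conductor-like polarizable continuum model of dimethyl sulfoxide that comes to 18.2 kcal/mol. It also has a reaction energy in electronic energy between the minima at the two ends of the path at ωB97M-V/def2-TZVP//B3LYP-D3(BJ)/ma-def2-SVP (with p functions on hydrogen) in a conductor-like polarizable continuum model of dimethyl sulfoxide that comes to 16.7 kcal/mol.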